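`CCC[C:6]#[C:9][CH2:7][N+:8](C)(C)[O-:4]`

C6-O4 is the bond to make and C7-N8 the bond to break in `CCC[C:6]#[C:9][CH2:7][N+:8](C)(C)[O-:4]>>CCC[C:6](=[C:9]=[CH2:7])[O:4][N:8](C)C`. The step drawn here, read from left to right, is a [2,3] shift of propargylamine N-oxides to O-allenyl hydroxylamines. The molecule on the left is an amine oxide. N8 carries a formal plus charge and has four neighbours: two methyl groups, the methylene carbon C7 and O4. O4 carries a formal minus charge and is bonded to N8 alone. C7 has two hydrogens and links N8 to C9. C9 and C6 are the two alkyne carbons, and C6 carries a straight propyl chain. Read from one end, O4, N8, C7, C9 and C6 make an open chain of five atoms, and the new bond joins the two ends of that chain. The molecule on the right has no formal charges. It is an allene in which C6, C9 and C7 stand in a row, with C7 as a methylene end. C6 carries the propyl chain and O4. O4 bridges C6 and N8, and N8 has three neighbours, O4 and the two methyl groups. C9-C7 rises to a double bond. C6-C9 is triple on the left and double on the right.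

The comparison is of electronic energies in the gas phase; a reaction energy is the difference between the reactant and the product, each at its lowest located minimum; the two levels differ in how the energy is computed, not in the structures: the geometries are those of B3LYP-D3(BJ)/def2-SVP. This step's reaction energy reads -19.0 kcal/mol at B3LYP-D3(BJ)/def2-SVP and -13.4 kcal/mol at B3LYP-D3(BJ)/def2-TZVP; that is a shift of +5.6 kcal/mol. Among the 36 steps counted for this class, the shift has its median at +4.8 kcal/mol; +4.1 kcal/mol to +6.2 kcal/mol holds eight of ten; not among those counted, this step lies inside that span. For a further step in this class, the reaction energy at B3LYP-D3(BJ)/def2-TZVP is estimated as the one at B3LYP-D3(BJ)/def2-SVP plus 4.8 kcal/mol, allowing 1.4 kcal/mol, that span's farthest reach from its median; that margin is on the change of level alone. For this step the rule yields -19.0 kcal/mol plus 4.8 kcal/mol, that is -14.2 kcal/mol; the calculation at B3LYP-D3(BJ)/def2-TZVP has -13.4 kcal/mol; the difference, 0.8 kcal/mol, is inside the margin; if the 4.8 kcal/mol is left out, the gap comes to 5.6 kcal/mol.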